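`CN(C)C(=O)[C:9](=[CH2:2])[CH2:4][S@@:3](C)=[O:6]`

In a ring of five atoms, C2, C9, C4, S3 and O6, the bonds of the step `CN(C)C(=O)[C:9](=[CH2:2])[CH2:4][S@@:3](C)=[O:6]>>CN(C)C(=O)[C:9]([CH2:2][O:6][S:3]C)=[CH2:4]` change. As drawn, from left to right, this step is a [2,3]-sigmatropic rearrangement of an allylic sulfoxide or selenoxide (the Mislow-Evans type). The reactant `[CH2:2]=[C:9]([CH2:4][S@@:3](C)=[O:6])C(=O)N(C)C` holds a sulfur atom, S3, that bears a methyl group and the oxygen O6 and is joined through the methylene carbon C4 to C9. C9 also carries the dimethylamide group and, by its double bond, the methylene end C2. Reading across the two drawn structures, C4-S3 breaks and C2-O6 forms as a new bond. C2-C9 drops to a single bond, C9-C4 rises to a double bond, and S3-O6 drops to a single bond. In the product `[CH2:4]=[C:9]([CH2:2][O:6][S:3]C)C(=O)N(C)C`, the oxygen O6 stands between C2 and S3, and C4 is now the methylene end. How high is the barrier on this path? From which point is it counted, and what does the same saddle point give at other levels on unchanged geometries? What follows is electronic energy at ωB97M-V/def2-TZVP on geometries from B3LYP-D3(BJ)/def2-SVP in the gas phase wherever nothing else is named, with each barrier counted from the reactant at its lowest located minimum. On that convention the saddle point presents a barrier of 26.6 kcal/mol in electronic energy above the reactant at its lowest located minimum at ωB97M-V/def2-TZVP//B3LYP-D3(BJ)/def2-SVP in the gas phase. The starting point of the count comes next. The path of this step begins at a minimum of its own, and that minimum is a starting point in its own right. The same saddle point, counted from there, shows a barrier of 24.9 kcal/mol in electronic energy above the minimum at the reactant end of the path at ωB97M-V/def2-TZVP//B3LYP-D3(BJ)/def2-SVP in the gas phase. The level of theory is the remaining question, and the geometries stay fixed while the method for the energy changes. With the saddle point and the minima on both sides kept as optimised at B3LYP-D3(BJ)/def2-SVP, the barrier in electronic energy above the reactant at its lowest located minimum in the gas phase comes to 15.0 kcal/mol at B3LYP-D3(BJ)/def2-SVP, 15.9 kcal/mol at B3LYP/6-31G(d), 20.4 kcal/mol at ωB97X-D/def2-SVP and 26.6 kcal/mol at ωB97M-V/def2-TZVP. With the geometry's own level as reference, in electronic energy in the gas phase, the change from B3LYP-D3(BJ)/def2-SVP to B3LYP/6-31G(d)//B3LYP-D3(BJ)/def2-SVP moves the barrier, counted from the reactant at its lowest located minimum, by 0.9 kcal/mol, which counts as about the same. A second comparison starts from the same reference, and in electronic energy in the gas phase, the change from B3LYP-D3(BJ)/def2-SVP to ωB97X-D/def2-SVP//B3LYP-D3(BJ)/def2-SVP raises the barrier, counted from the reactant at its lowest located minimum, by 5.4 kcal/mol. Where does the step lead? The step has a -7.1 kcal/mol reaction energy in electronic energy between the minima at the two ends of the path at B3LYP-D3(BJ)/def2-SVP in the gas phase. It shows a 3.7 kcal/mol reaction energy in electronic energy between the minima at the two ends of the path at ωB97M-V/def2-TZVP//B3LYP-D3(BJ)/def2-SVP in the gas phase.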